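Which groups sit at the reacting atoms of `FC(F)(F)c1cccc[n:9]1.CC(C)[C:3](=[O:6])[O:7][OH:4]>>FC(F)(F)c1cccc[n+:9]1[O-:4].CC(C)[C:3]([OH:6])=[O:7]`?

The step drawn here, read from left to right, is an oxidation of a pyridine at nitrogen to its N-oxide by a peracid.

The left side holds two molecules. The pyridine `FC(F)(F)c1cccc[n:9]1` is a six-membered ring of five carbons and one nitrogen. Its ring nitrogen, N9, carries no substituent. Of the two ring carbons bonded to N9, one bears the trifluoromethyl group, three fluorines on a single carbon, and the other bears a hydrogen.

What does the oxygen partner look like? The peracid `CC(C)[C:3](=[O:6])[O:7][OH:4]` has a central carbon, C3, that carries an isopropyl group, a double bond to O6 and a single bond to O7. O7 is bonded to O4, and O4 bears H4. O4 is thus the outer oxygen of the peroxide link, and O7 is the inner one.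

What stands on the right side? The N-oxide `[O-:4][n+:9]1ccccc1C(F)(F)F` has N9 bonded to O4, with a formal positive charge on N9 and a formal negative charge on O4. Beside it stands the carboxylic acid `CC(C)C(=O)O`.

Which bonds are new, and which are gone? O4 passes from O7 to N9: N9-O4 is a new bond and O4-O7 is lost. H4 passes from O4 to O6: H4-O6 is a new bond and O4-H4 is lost.

What happens between C3 and its two oxygens? C3-O6 drops to a single bond, and O7-C3 rises to a double bond.

Electronic energies in the gas phase are used throughout; the two levels differ in how the energy is computed, not in the structures: the geometries are those of B3LYP-D3(BJ)/def2-SVP; a reaction energy is the difference between the separate, relaxed molecules of the two sides.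

For this step the calculation gives a reaction energy of -22.3 kcal/mol at B3LYP-D3(BJ)/def2-SVP and of -19.8 kcal/mol at B3LYP-D3(BJ)/def2-TZVP: the reaction energy shifts by +2.5 kcal/mol.

Over 58 counted steps of this class, the median shift is +1.0 kcal/mol and eight of ten fall between +0.8 kcal/mol and +1.5 kcal/mol; this step, not one of those counted, lies over that span.

For a further step in this class, the reaction energy at B3LYP-D3(BJ)/def2-TZVP is estimated as the one at B3LYP-D3(BJ)/def2-SVP plus 1.0 kcal/mol, with a margin of 0.5 kcal/mol (how far that span reaches from its median); what the margin covers is the shift's spread among the counted steps, not the error of either level.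

For this step the rule yields -22.3 kcal/mol plus 1.0 kcal/mol, that is -21.3 kcal/mol, against -19.8 kcal/mol at B3LYP-D3(BJ)/def2-TZVP; the difference, 1.5 kcal/mol, is outside the margin; the rule aside, 2.5 kcal/mol separates the value at B3LYP-D3(BJ)/def2-SVP from the value at B3LYP-D3(BJ)/def2-TZVP.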